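`CC[N:9]=[N+:1]=[N-:5].CC(=O)OCC[C:3]#[CH:6]`

Notes to self, one step only. Two bonds have to be made: N9-C3 and N5-C6. No bond is drawn as breaking. The step as drawn: `CC[N:9]=[N+:1]=[N-:5].CC(=O)OCC[C:3]#[CH:6]>>CC[n:9]1[n:1][n:5][cH:6][c:3]1CCOC(C)=O`. The step drawn here, read from left to right, is a 1,3-dipolar cycloaddition of an azide to an alkyne.

Reading the structures. The azide is `CC[N:9]=[N+:1]=[N-:5]`. The ethyl group sits on N9, N1 is the central nitrogen with the formal plus charge, and N5 is the terminal nitrogen with the formal minus charge. As drawn, N9 is doubly bonded to N1, and N1 is doubly bonded to N5. The alkyne is `CC(=O)OCC[C:3]#[CH:6]`. C3-C6 is the triple bond. C6 is the terminal carbon and carries the hydrogen. C3 is the inner carbon and carries two methylene units, which lead to the oxygen of the ester group.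

The product is `CC[n:9]1[n:1][n:5][cH:6][c:3]1CCOC(C)=O`, and it holds a five-membered ring. Going round that ring, N9 is bonded to N1, N1 to N5, N5 to C6, C6 to C3, and C3 back to N9. The ethyl group stays on N9, the chain with the ester group stays on C3, and C6 keeps its hydrogen. The two substituents therefore end up on neighbouring ring atoms.

Conventions for everything below. Energies are given in electronic energy at B3LYP-D3(BJ)/def2-SVP in the gas phase, unless something else is named, and a barrier is counted from the complex of the two partners. By bond order is meant the Wiberg bond order in the IAO basis, by charge the IAO charge. The path has a single stage.

Now the path, starting with the atom pairs that have to bond. Look at N9-C3 and N5-C6 here: once 25% of the stretch of the path in which the bonds change lies behind, the electronic energy at B3LYP-D3(BJ)/def2-SVP in the gas phase has come to 18.7 kcal/mol above the complex of the two partners; N9-C3 measures 2.29 Å (bond order 0.20), N5-C6 measures 2.17 Å (0.26).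

Where does the transition state lie? The transition state lies at 30% of the stretch of the path in which the bonds change.

What do N9-C3 and N5-C6 show at that spot? Once 30% of the stretch of the path in which the bonds change lies behind, the electronic energy at B3LYP-D3(BJ)/def2-SVP in the gas phase has come to 19.0 kcal/mol above the complex of the two partners; N9-C3 measures 2.24 Å (bond order 0.25), N5-C6 measures 2.10 Å (0.33).

How high is the barrier? The calculation gives a 19.0 kcal/mol barrier at B3LYP-D3(BJ)/def2-SVP in the gas phase, in electronic energy, above the complex of the two partners. Beside it stands a 23.8 kcal/mol barrier at ωB97M-V/def2-TZVP//B3LYP-D3(BJ)/def2-SVP in the gas phase, in electronic energy, above the complex of the two partners.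

How far have the two new bonds come at the transition state, going by bond order? The two forming bonds have made 22% of their change in bond order at the transition state, on average: by that measure (under 40% early, over 60% late) it is early; where it lies on the way, in per cent of the stretch, is another measure.

Now look at N9-C3 and N5-C6 again: once 98% of the stretch of the path in which the bonds change lies behind, the electronic energy at B3LYP-D3(BJ)/def2-SVP in the gas phase has come to 56.2 kcal/mol below the complex of the two partners; N9-C3 measures 1.48 Å (bond order 1.16), N5-C6 measures 1.38 Å (1.30).

At 98% of that stretch the path is not yet at its end: the energy there lies 13.9 kcal/mol above the minimum at the product end of the path. The calculation puts the whole step at a -70.1 kcal/mol reaction energy at B3LYP-D3(BJ)/def2-SVP in the gas phase, in electronic energy, between the minima at the two ends of the path.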